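`C/[C:7](O)=[CH:9]\[O:4][C:2](N)=O`

Student: When somebody quotes a barrier for this carbamoyl shift, how far does the number depend on the level behind it?

Tutor: Start with the bonds. C2-C7 forms and C2-O4 breaks, both in the same step. Look at the reactant `C/[C:7](O)=[CH:9]\[O:4][C:2](N)=O`. C2 is the carbonyl carbon of the carbamate group, and it hangs on the oxygen O4. O4 is bonded to C9, and C9 is doubly bonded to C7, the carbon that carries the methyl group and the hydroxyl group. In the product `C[C@@:7](O)([C:2](N)=O)[CH:9]=[O:4]` the amide carbon C2 sits on C7. C7-C9 drops to a single bond, and C9-O4 rises to a double bond, so C9 and O4 end as an aldehyde group. The amide group has moved from oxygen to carbon across the atoms O4, C9 and C7. At the saddle point the reacting atoms C2, O4, C9 and C7 form a ring of four atoms.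

The saddle point and the minima on both sides of it were optimised at B3LYP-D3(BJ)/def2-SVP in the gas phase. The other two levels are single points on those geometries. Here is what is open. How high is the climb to that four-membered arrangement? And what does a change of level do to it?

A word on conventions before any energy: what follows is electronic energy at B3LYP-D3(BJ)/def2-SVP in the gas phase wherever nothing else is named, with each barrier counted from the minimum at the reactant end of the path.

Now come the shifts. In the calculation, going from B3LYP-D3(BJ)/def2-SVP to M06-2X/def2-TZVP//B3LYP-D3(BJ)/def2-SVP, in electronic energy in the gas phase, raises the barrier, counted from the minimum at the reactant end of the path, by 4.6 kcal/mol. Likewise, going from B3LYP-D3(BJ)/def2-SVP to ωB97M-V/def2-TZVP//B3LYP-D3(BJ)/def2-SVP, in electronic energy in the gas phase, raises the barrier, counted from the minimum at the reactant end of the path, by 2.8 kcal/mol.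

With the shifts in hand you can place the barriers themselves. On the geometries optimised at B3LYP-D3(BJ)/def2-SVP, the saddle point's and those of the minima on both sides, the barrier in electronic energy above the minimum at the reactant end of the path in the gas phase comes to 62.0 kcal/mol at B3LYP-D3(BJ)/def2-SVP, 66.6 kcal/mol at M06-2X/def2-TZVP and 64.8 kcal/mol at ωB97M-V/def2-TZVP.

What about the product end of the path? The energy of the step was evaluated in the same three ways. At the geometry's own level the calculation finds a reaction energy of -6.2 kcal/mol in electronic energy between the minima at the two ends of the path at B3LYP-D3(BJ)/def2-SVP in the gas phase. Then comes a reaction energy of -4.2 kcal/mol in electronic energy between the minima at the two ends of the path at M06-2X/def2-TZVP//B3LYP-D3(BJ)/def2-SVP in the gas phase. The list closes with a reaction energy of -6.9 kcal/mol in electronic energy between the minima at the two ends of the path at ωB97M-V/def2-TZVP//B3LYP-D3(BJ)/def2-SVP in the gas phase.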